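`COC(=O)[C@@]1(CO)C[C@@H:6]2[C:5](=O)[O:4][C@H:2]1[CH:7]=[CH:8]2`

Start with what the drawing alone can vouch for. C2 carries the ring oxygen O4 and stands next to the quaternary carbon that holds the methyl ester group and the hydroxymethyl group. C6 carries the carbonyl carbon C5 and is tied to that same quaternary carbon through a methylene group. C2 also bonds to C7, C6 bonds to C8, and a double bond joins C7 and C8. Written out with labels on the reacting atoms, the step is `COC(=O)[C@@]1(CO)C[C@@H:6]2[C:5](=O)[O:4][C@H:2]1[CH:7]=[CH:8]2>>O=[C:5]=[O:4].COC(=O)[C@@]1(CO)C[CH:6]=[CH:8][CH:7]=[CH:2]1`. The step drawn here, read from left to right, is a retro-Diels-Alder loss of carbon dioxide from the bicyclic adduct of a 2-pyrone and an alkene.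

Which bonds does the drawing commit to? C6-C5 breaks and C2-O4 breaks, and C5 and O4 leave as carbon dioxide. C6-C8 rises to a double bond, C7-C2 rises to a double bond, C8-C7 drops to a single bond, and O4-C5 rises to a double bond.

What could one claim before any energy is known? From the structures one would expect C2-O4 to loosen first. The forecaster reasoned that C2-O4 was the weaker and more polar bond. O4 should carry negative charge beside its carbonyl while C2 should gain allylic character through C7. The forecaster judged that C6-C5 would lag with allylic help at C6 alone. The forecaster thought that the barrier would come from two single bonds loosening in one event. The transition state should sit midway with both bonds partly stretched. The path should run in one stage to the separated products with no intermediate.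

Now the calculation. Energies are given in electronic energy at B3LYP-D3(BJ)/def2-SVP in the gas phase, unless something else is named, and a barrier is counted from the minimum at the reactant end of the path. The bond orders are of Wiberg's kind, in the IAO basis.

How long are C6-C5 and C2-O4 on the way up? 27% into the stretch of the path in which the bonds change, the electronic energy at B3LYP-D3(BJ)/def2-SVP in the gas phase stands at 24.5 kcal/mol above the minimum at the reactant end of the path; C6-C5 is 1.56 Å long (bond order 0.87), C2-O4 is 1.97 Å long (0.57).

Where, between the two ends of the change at C2-O4 and C6-C5, does the transition state lie? The transition state lies at 52% of the stretch of the path in which the bonds change. The blind forecast that the transition state would be central holds: judged by how far the bond changes have come at the transition state, 54% on average (under 40% early, over 60% late), the transition state is central; the per cent of the stretch says where it lies on the way, which is another measure.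

Which gives way sooner, C2-O4 or C6-C5? The blind forecast that C2-O4 would change before C6-C5 along the path holds: along the path C2-O4 changes before C6-C5. C2-O4 reaches half of its change at 36% of the stretch of the path in which the bonds change, and C6-C5 reaches half of its change at 62% of that stretch. As for the shape of the path, the blind forecast that the path would run in one stage holds: along the path the bonds change in one stage.

And what does it cost to bring C2-O4 and C6-C5 that far? The calculation gives a barrier in electronic energy above the minimum at the reactant end of the path at ωB97M-V/def2-TZVP//B3LYP-D3(BJ)/def2-SVP in the gas phase that comes to 39.2 kcal/mol. Beside it stands a barrier in electronic energy above the minimum at the reactant end of the path at B3LYP-D3(BJ)/def2-SVP in the gas phase that comes to 31.0 kcal/mol. The blind forecast of 33.0 kcal/mol for the barrier in electronic energy above the minimum at the reactant end of the path at B3LYP-D3(BJ)/def2-SVP in the gas phase came out 2.0 kcal/mol too high, which counts as a hit.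

Past the transition state, what is left of C6-C5 and C2-O4? 98% into the stretch of the path in which the bonds change, the electronic energy at B3LYP-D3(BJ)/def2-SVP in the gas phase stands at 12.9 kcal/mol above the minimum at the reactant end of the path; C6-C5 is 2.37 Å long (bond order 0.09), C2-O4 is 2.54 Å long (0.02). The point at 98% of that stretch is not the path's end: its energy stands 21.3 kcal/mol above the minimum at the product end of the path. The step comes with a -8.4 kcal/mol reaction energy in electronic energy between the minima at the two ends of the path at B3LYP-D3(BJ)/def2-SVP in the gas phase.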